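`CC[C:2](=[O:3])/[C:7](Cl)=[C:4](/C)[O:5][SiH:1](C)C`

An ethyl group sits on C2, a chlorine atom on C7 and a methyl group on C4, and the oxygen O5 carries a silyl group whose silicon, Si1, bears one hydrogen and two methyl groups: `CC[C:2](=[O:3])/[C:7](Cl)=[C:4](/C)[O:5][SiH:1](C)C>>CC/[C:2]([O:3][SiH:1](C)C)=[C:7](\Cl)[C:4](C)=[O:5]`. The step drawn here, read from left to right, is a 1,5-shift of a silyl group between the two oxygens of a silyl enol ether of a 1,3-dicarbonyl compound. In the reactant `CC[C:2](=[O:3])/[C:7](Cl)=[C:4](/C)[O:5][SiH:1](C)C`, C2 is a carbonyl carbon, doubly bonded to O3 and singly bonded to C7. C7 is doubly bonded to C4, and C4 is singly bonded to O5, which links the carbon chain to Si1. The five atoms O3, C2, C7, C4 and O5 make an open chain, with a bare carbonyl oxygen at one end and the silylated oxygen at the other. Between the two structures the silyl group changes its oxygen: the O3-Si1 bond forms and the O5-Si1 bond breaks. Four bonds of the chain change their order as drawn. C2-C7 rises to a double bond and C4-O5 rises to a double bond, while O3-C2 drops to a single bond and C7-C4 drops to a single bond. The ethyl group, the chlorine atom, the methyl group on C4 and the three substituents on Si1 stay on the atoms that carry them in the reactant. In the product `CC/[C:2]([O:3][SiH:1](C)C)=[C:7](\Cl)[C:4](C)=[O:5]`, C2 bears the ethyl group and the silylated oxygen O3, and C4 is now the carbonyl carbon, bearing its methyl group and attached to the chlorine-bearing C7. Geometries from B3LYP-D3(BJ)/def2-SVP; on them electronic energies in the gas phase, barriers from the reactant at its lowest located minimum. Between B3LYP-D3(BJ)/def2-SVP and B3LYP-D3(BJ)/def2-TZVP this step's barrier moves by +0.6 kcal/mol: from 7.1 kcal/mol to 7.7 kcal/mol. The 96 steps of its class computed alike show +0.7 kcal/mol in the median for that change, eight of ten between +0.2 kcal/mol and +1.4 kcal/mol: this step lies inside that span. What to allow for on a next step of this class computed alike: 0.7 kcal/mol around the barrier at B3LYP-D3(BJ)/def2-SVP with the class's median added, as in eight of ten or more of these steps. For this step too the sum came within the allowance: 7.8 kcal/mol, 0.1 kcal/mol from its barrier at B3LYP-D3(BJ)/def2-TZVP; without the median added the miss is 0.6 kcal/mol; this step is one of the 96 steps counted.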